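Two bonds have to be made in `CC/[CH:8]=[N+:5](/C)[O-:3].C[C:9]#[C:7]c1ncco1>>CC[C@H:8]1[N:5](C)[O:3][C:9](C)=[C:7]1c1ncco1`: C8-C7 and O3-C9. No bond is drawn as breaking, yet C8-N5 drops to a single bond and C7-C9 drops to a double bond. In the left-hand molecule, N5 bears the formal positive charge and a methyl group, O3 bears the formal negative charge, and C8 carries an ethyl group and one hydrogen. In the other molecule, C7 and C9 are the two ends of a triple bond; C9 carries a methyl group, and C7 carries a five-membered ring that holds one nitrogen and one oxygen. That ring is drawn unchanged on both sides. In the product, O3, N5, C8, C7 and C9 make up a new five-membered ring, and the formal charges are gone. As drawn, from left to right, this step is a 1,3-dipolar cycloaddition of a nitrone to an alkyne.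

At the saddle point the reacting atoms form a ring of five atoms. This saddle point and the minima on both sides were optimised at B3LYP-D3(BJ)/def2-SVP in the gas phase, and every other level is a single point on this set of geometries. How high is the barrier at each level? What reaction energy does each level give? How far does each barrier lie from the value at the level of the optimisation?

Energies are given in electronic energy at B3LYP-D3(BJ)/def2-SVP in the gas phase and a barrier is counted from the complex of the two partners, unless something else is named. On this basis, the calculation gives a 16.4 kcal/mol barrier in electronic energy above the complex of the two partners at B3LYP-D3(BJ)/def2-SVP in the gas phase. The first single point yields a 17.9 kcal/mol barrier in electronic energy above the complex of the two partners at B3LYP-D3(BJ)/def2-TZVP//B3LYP-D3(BJ)/def2-SVP in the gas phase. The second yields a 16.7 kcal/mol barrier in electronic energy above the complex of the two partners at M06-2X/6-31G(d)//B3LYP-D3(BJ)/def2-SVP in the gas phase. The third returns an 18.0 kcal/mol barrier in electronic energy above the complex of the two partners at M06-2X/6-311+G(d,p)//B3LYP-D3(BJ)/def2-SVP in the gas phase.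

Now the two ends of the path, from the reacting pair to the five-membered ring of the product. The optimised structures have a reaction energy that comes to -43.7 kcal/mol in electronic energy between the minima at the two ends of the path at B3LYP-D3(BJ)/def2-SVP in the gas phase. The first single point yields a reaction energy that comes to -38.9 kcal/mol in electronic energy between the minima at the two ends of the path at B3LYP-D3(BJ)/def2-TZVP//B3LYP-D3(BJ)/def2-SVP in the gas phase. The second yields a reaction energy that comes to -50.3 kcal/mol in electronic energy between the minima at the two ends of the path at M06-2X/6-31G(d)//B3LYP-D3(BJ)/def2-SVP in the gas phase. The third returns a reaction energy that comes to -45.3 kcal/mol in electronic energy between the minima at the two ends of the path at M06-2X/6-311+G(d,p)//B3LYP-D3(BJ)/def2-SVP in the gas phase.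

Each barrier can now be set beside the value at the level of the optimisation, in the same order of levels. For the first single point, from B3LYP-D3(BJ)/def2-SVP to B3LYP-D3(BJ)/def2-TZVP//B3LYP-D3(BJ)/def2-SVP the barrier, counted from the complex of the two partners, rises by 1.5 kcal/mol; both barriers are in electronic energy in the gas phase. For the second, from B3LYP-D3(BJ)/def2-SVP to M06-2X/6-31G(d)//B3LYP-D3(BJ)/def2-SVP the barrier, counted from the complex of the two partners, moves by 0.3 kcal/mol: the two values count as about the same; both barriers are in electronic energy in the gas phase. For the third, from B3LYP-D3(BJ)/def2-SVP to M06-2X/6-311+G(d,p)//B3LYP-D3(BJ)/def2-SVP the barrier, counted from the complex of the two partners, rises by 1.6 kcal/mol; both barriers are in electronic energy in the gas phase.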